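`O[C:9](O)=[O:6].C=[C:4](C)[O:3]C`

How high is the barrier when O3 moves from C4 over to C9 while O6 moves onto C4, and what does the transition state look like?

On seeing the two structures, the forecaster thought of a four-centre exchange across a ring of C4, O3, C9 and O6. Before we follow that thought, let us fix the names of the molecules. Partner A is `[O:6]=[C:9](O)O`, which bears O6 and C9, and partner B is `C=[C:4](C)[O:3]C`, which bears O3 and C4.

Now read the drawings slowly, because everything else rests on them. In partner A, C9 carries two hydroxy groups and a double bond to O6. In partner B, C4 carries a methyl group and a doubly bound methylene end, and O3 links C4 to a second methyl group. Two bonds form and one breaks. O3-C9 and C4-O6 are the new bonds, and C4-O3 is lost. C9-O6 drops to a single bond in the same step. In the product, C9 carries four oxygens: O3, O6 and the two hydroxy oxygens.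

Now back to the forecaster, who had only these drawings to go on. The forecaster reasoned that the orbitals would align poorly in so small a ring. It reasoned that C4-O3 would be stiff to break because the lone pair on O3 would conjugate into the neighbouring double bond. The forecaster expected a barrier of the kind a four-centre exchange would need when a strong bond would have to break. The forecaster argued that the product would lie uphill, since a carbonyl would be traded for a carbon bearing four oxygens. From that it concluded that the transition state would be late. It pictured a saddle point where C4-O3 would be stretched, O3-C9 would already be fairly short and C9 would be on the way to tetrahedral.

Now we walk through the same atoms with the calculation, one question at a time. Begin with the overall course of the event: the path runs in one stage.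

Next take the bond that has to break. The optimised structure starts from C4-O3 at 1.35 Å at the reactant end of the path and comes to C4-O3 at 1.76 Å at the transition state. The forecast of 1.90 Å for C4-O3 came out 0.14 Å too long, which counts as a hit.

Turn to the new bond on C9. The computed path offers O3-C9 at 1.38 Å at the product end of the path, and the saddle point itself has O3-C9 at 1.58 Å at the transition state. The forecast of 1.80 Å for O3-C9 came out 0.22 Å too long.

The other new bond is C4-O6. The saddle point has C4-O6 at 1.84 Å, and the path offers C4-O6 at 1.39 Å at the product end of the path. Set the ring distances side by side: O3-C9 at the transition state, 1.58 Å, is shorter than C4-O6, 1.84 Å, and C4-O6 at the transition state, 1.84 Å, is longer than C4-O3, 1.76 Å.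

Distances are one measure, and bond orders give us a second one. Here bond orders are Wiberg bond orders in the IAO basis and charges are IAO charges, at B3LYP-D3(BJ)/def2-SVP. The saddle point shows O3-C9 with a bond order of 0.63 at the transition state, C4-O6 with a bond order of 0.44 and C4-O3 with a bond order of 0.50. The fourth bond of the ring shows C9-O6 with a bond order of 1.21. Read the two new bonds against each other: the bond order of C4-O6 at the transition state, 0.44, is smaller than that of O3-C9, 0.63. O3-C9 has covered 65% of the way to its product bond order at the transition state, C4-O6 has covered 44% of the way to its product bond order, and C4-O3 has covered 54% of the way to its product bond order. On average the three forming and breaking bonds stand at 55% of their change in bond order. As for where the transition state stands on the path, the blind forecast that the transition state would be late does not hold: this is a central transition state.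

You will also want to know how the electrons are placed, so let us look at the orbitals of each molecule. Partner A brings the HOMO of partner A at -8.2 eV at B3LYP-D3(BJ)/def2-SVP and the LUMO of partner A at 0.8 eV at B3LYP-D3(BJ)/def2-SVP. Partner B brings the HOMO of partner B at -6.0 eV at B3LYP-D3(BJ)/def2-SVP and the LUMO of partner B at 0.8 eV at B3LYP-D3(BJ)/def2-SVP. Across the pair, the gap from the HOMO of partner B to the LUMO of partner A at B3LYP-D3(BJ)/def2-SVP, 6.8 eV, is smaller than the gap from the HOMO of partner A to the LUMO of partner B at B3LYP-D3(BJ)/def2-SVP, 9.0 eV. Then look at the charge on each molecule: partner B has given up 0.13 e of charge at the transition state, and partner A has taken up 0.13 e of charge at the transition state.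

That leaves the part of your question about height, and with it we come to energies. From here on, energies are given in electronic energy at ωB97M-V/def2-TZVP//B3LYP-D3(BJ)/def2-SVP in the gas phase, unless something else is named, and a barrier is counted from the complex of the two partners. Bending the molecules comes at a price, so take them one at a time. The calculation asks for 31.8 kcal/mol of electronic energy to distort partner A into its transition-state shape at B3LYP-D3(BJ)/def2-SVP in the gas phase. For the other molecule it asks for 55.7 kcal/mol of electronic energy to distort partner B into its transition-state shape at B3LYP-D3(BJ)/def2-SVP in the gas phase. Once bent, the two meet with an electronic interaction energy of -19.3 kcal/mol between the two distorted partners at the transition state at B3LYP-D3(BJ)/def2-SVP in the gas phase. The step as a whole carries a reaction energy in electronic energy between the minima at the two ends of the path at ωB97M-V/def2-TZVP//B3LYP-D3(BJ)/def2-SVP in the gas phase that comes to 12.7 kcal/mol.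

Now the climb itself. One figure for it is a barrier of 68.1 kcal/mol in electronic energy above the separated molecules at B3LYP-D3(BJ)/def2-SVP in the gas phase. The height you asked about is a barrier of 73.5 kcal/mol in electronic energy above the complex of the two partners at ωB97M-V/def2-TZVP//B3LYP-D3(BJ)/def2-SVP in the gas phase. The blind forecast of 48.0 kcal/mol for the barrier in electronic energy above the complex of the two partners at ωB97M-V/def2-TZVP//B3LYP-D3(BJ)/def2-SVP in the gas phase came out 25.5 kcal/mol too low.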